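Notes on one fork. Every path starts from the same two molecules: `CO[c:5]1o[cH:7][cH:1][cH:9]1`, a five-membered ring with one ring oxygen and a methoxy group on C5, and `COC(=O)OC[CH:2]=[O:3]`, an aldehyde whose C2 carries a methylene group and, behind it, a methyl carbonate. C5 and C7 are the two ring carbons bonded to the ring oxygen, and C1 and C9 link them on the other side of the ring. The carbon-oxygen double bond C2-O3 adds across C5 and C7, and the ring oxygen stays as a one-atom bridge between those two carbons.

One difference is which end goes where. The meta pairing makes C7-C2 and C5-O3: `CO[c:5]1o[cH:7][cH:1][cH:9]1.COC(=O)OC[CH:2]=[O:3]>>COC(=O)OC[C@H:2]1[C@@H:7]2O[C@@:5](OC)([CH:9]=[CH:1]2)[O:3]1`. The ortho pairing makes C5-C2 and C7-O3: `CO[c:5]1o[cH:7][cH:1][cH:9]1.COC(=O)OC[CH:2]=[O:3]>>COC(=O)OC[C@H:2]1[C@:5]2(OC)O[C@@H:7]([CH:1]=[CH:9]2)[O:3]1`. As drawn, the meta products have C5 bonded to three oxygens (the methoxy oxygen, the ring oxygen, O3) and C7 bonded to C2. The ortho products have C5 bonded to C2 and to two oxygens, and C7 bonded to the ring oxygen and O3.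

The other difference is the endo or exo name. Each pairing comes in both forms, with the same bonds and stereoisomeric products: endo meta gives `COC(=O)OC[C@@H]1O[C@]2(OC)C=C[C@H]1O2`, exo meta gives `COC(=O)OC[C@H]1O[C@]2(OC)C=C[C@H]1O2`, endo ortho gives `COC(=O)OC[C@@H]1O[C@@H]2C=C[C@@]1(OC)O2`, exo ortho gives `COC(=O)OC[C@@H]1O[C@H]2C=C[C@]1(OC)O2`.

Common to all four: two bonds form, and at the transition state the reacting atoms make a ring of six atoms. In the same step C1-C9 rises to a double bond, C7-C1 and C9-C5 drop to single bonds, and C2-O3 drops to a single bond.

Convention for what comes next: bond orders are Wiberg bond orders in the IAO basis, at B3LYP-D3(BJ)/def2-SVP. Open points to work through. How far has each new bond come at each transition state? Does the carbon-carbon bond run ahead of the carbon-oxygen bond, and does that depend on the pairing? How high is each barrier, and how do the paths compare within one pairing and within one name? What do the reaction energies do alongside?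

Take the endo meta transition state, with the new bonds C7-C2 and C5-O3. There, C7-C2 stands at 66% of its change in bond order at the transition state of the endo meta path, and C5-O3 stands at 26% of its change in bond order. The two forming bonds have made 46% of their change in bond order on average.

Now the exo meta transition state, with the same two bonds. Here C7-C2 stands at 65% of its change in bond order at the transition state of the exo meta path, and C5-O3 stands at 26% of its change in bond order. The two forming bonds have made 46% of their change in bond order on average.

On to endo ortho, where the new bonds are C5-C2 and C7-O3. In the optimised structure, C5-C2 stands at 59% of its change in bond order at the transition state of the endo ortho path, and C7-O3 stands at 42% of its change in bond order. The two forming bonds have made 51% of their change in bond order on average.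

Exo ortho makes the same two bonds. Its structure has it that C5-C2 stands at 59% of its change in bond order at the transition state of the exo ortho path, and C7-O3 stands at 45% of its change in bond order. The two forming bonds have made 52% of their change in bond order on average.

How high are these four transition states? Energies are given in electronic energy at ωB97M-V/def2-TZVP//B3LYP-D3(BJ)/def2-SVP in the gas phase and a barrier is counted from the separated molecules, unless something else is named. In rising order of the barrier in electronic energy above the separated molecules at ωB97M-V/def2-TZVP//B3LYP-D3(BJ)/def2-SVP in the gas phase: the endo meta path, 11.4 kcal/mol; the exo meta path, 12.5 kcal/mol; the endo ortho path, 21.1 kcal/mol; the exo ortho path, 24.2 kcal/mol.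

Side by side now, name against name. For the meta pair, the endo meta path is favoured over the exo meta path, of the paths computed. Between those two, the barrier in electronic energy above the separated molecules at ωB97M-V/def2-TZVP//B3LYP-D3(BJ)/def2-SVP in the gas phase of the endo meta path lies 1.1 kcal/mol below that of the exo meta path. Then the pairing, holding the endo name: the barrier in electronic energy above the separated molecules at ωB97M-V/def2-TZVP//B3LYP-D3(BJ)/def2-SVP in the gas phase of the endo ortho path lies 9.7 kcal/mol above that of the endo meta path. Across pairing and name at once, the barrier in electronic energy above the separated molecules at ωB97M-V/def2-TZVP//B3LYP-D3(BJ)/def2-SVP in the gas phase of the endo meta path lies 12.8 kcal/mol below that of the exo ortho path. The four barriers span a range of 12.8 kcal/mol between the lowest and the highest value of the barrier in electronic energy above the separated molecules at ωB97M-V/def2-TZVP//B3LYP-D3(BJ)/def2-SVP in the gas phase in the series.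

What sets the transition states apart? How evenly do the two new bonds form? In rising order of the synchronicity at the transition state: the endo meta path, 0.56, and the exo meta path, 0.58, about the same; the endo ortho path, 0.83, and the exo ortho path, 0.87, about the same. Where on the path do the transition states stand? The transition state is central in all four paths. Which new bond has come further on the meta paths? C7-C2 is further along than C5-O3 at the transition state of the endo meta path, and C7-C2 is further along than C5-O3 at the transition state of the exo meta path.

Last, the reaction energies. In rising order of the reaction energy in electronic energy between the separate, relaxed molecules of the two sides at ωB97M-V/def2-TZVP//B3LYP-D3(BJ)/def2-SVP in the gas phase: the endo meta path, -8.9 kcal/mol, and the exo meta path, -8.4 kcal/mol, about the same; the endo ortho path, -5.1 kcal/mol; the exo ortho path, -3.2 kcal/mol. Does the reaction energy go along with the barrier here?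

Among the four paths, in every pair that differs in both, the lower barrier in electronic energy above the separated molecules at ωB97M-V/def2-TZVP//B3LYP-D3(BJ)/def2-SVP in the gas phase goes with the lower reaction energy between the separate, relaxed molecules of the two sides; in one further pair the barrier differs though the reaction energy does not.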